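The oxazol-2-yl member: `Clc1ccc([C:6]#[N+:3][S-:9])cc1.c1coc([C:2]#[CH:5])n1>>Clc1ccc(-[c:6]2[n:3][s:9][c:2](-c3ncco3)[cH:5]2)cc1`

The methyl member: `Clc1ccc([C:6]#[N+:3][S-:9])cc1.C[C:2]#[CH:5]>>C[c:2]1[s:9][n:3][c:6](-c2ccc(Cl)cc2)[cH:5]1`

Read from left to right, both reactions drawn here are of one class: each is a 1,3-dipolar cycloaddition of a nitrile sulfide to an alkyne.

Same in both: the dipole `[S-:9][N+:3]#[C:6]c1ccc(Cl)cc1`, a nitrile sulfide whose chain runs C6, N3, S9. C6 carries a phenyl ring with chlorine para to it, N3 has the formal plus charge and S9 the formal minus charge. The partner in each member is a terminal alkyne, with hydrogen on C5 and the substituent on C2. The bond changes are the same too: C6-C5 forms and S9-C2 forms, so the two ends of the dipole close onto the two alkyne carbons. No bond breaks as drawn. C6-N3 and C5-C2, both drawn triple in the reactants, are ring bonds in the product.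

The one change is the group on C2. In the oxazol-2-yl member, with alkyne `[CH:5]#[C:2]c1ncco1`, it is an oxazol-2-yl group; in the methyl member, with alkyne `[CH:5]#[C:2]C`, it is a methyl group. It stands directly on C2, an atom that gains a bond in S9-C2. The hydrogen-bearing C5 is next door to C2. Oxazol-2-yl is a five-membered ring holding one oxygen and one nitrogen. Its link to the alkyne runs through the ring carbon between those two heteroatoms.

Each product is an isothiazole, a five-membered ring with sulfur and nitrogen adjacent. Going round it: S9, N3, C6, C5, C2. The chlorophenyl ring stays on C6, C5 keeps its hydrogen, and C2 carries the oxazol-2-yl group in `Clc1ccc(-c2cc(-c3ncco3)sn2)cc1` and the methyl group in `Cc1cc(-c2ccc(Cl)cc2)ns1`.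

Every barrier below is an electronic energy in the gas phase; the zero of both barriers is the separated molecules; one set of geometries, from B3LYP-D3(BJ)/def2-SVP, serves both levels; two barriers that lie 1.0 kcal/mol or less apart count as too close to call.

The barriers at B3LYP/def2-SVP are 12.3 kcal/mol for the oxazol-2-yl member and 14.5 kcal/mol for the methyl member; between the two lies a gap of 2.2 kcal/mol, the oxazol-2-yl member being the lower.

For the oxazol-2-yl member the barrier at B3LYP-D3(BJ)/def2-SVP is 5.0 kcal/mol, for the methyl member it is 7.8 kcal/mol; between the two lies a gap of 2.8 kcal/mol, the oxazol-2-yl member being the lower.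

From B3LYP/def2-SVP to B3LYP-D3(BJ)/def2-SVP the oxazol-2-yl member's barrier moves by -7.3 kcal/mol and the methyl member's by -6.7 kcal/mol; taken as the methyl member's barrier less the oxazol-2-yl member's, the gap is +2.2 kcal/mol at B3LYP/def2-SVP and +2.8 kcal/mol at B3LYP-D3(BJ)/def2-SVP, a move of 0.6 kcal/mol.

With 312 pairs of 247 reactions of this class counted, the median size of a barrier's move is 7.7 kcal/mol, that of a gap's move 0.3 kcal/mol; 0.8 kcal/mol or less is the move of eight gaps in ten; of the 111 pairs whose gap is called at B3LYP/def2-SVP, the order at B3LYP-D3(BJ)/def2-SVP is the same in 79, the reverse in 5 and too close to call in 27; the count takes in this pair too.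

Should a further pair of this class come up, the gap at B3LYP/def2-SVP stands for the gap at B3LYP-D3(BJ)/def2-SVP, give or take 0.8 kcal/mol in eight cases of ten; against a gap's 0.3 kcal/mol, a barrier's own median move is 7.7 kcal/mol: twice as much or more; the 0.8 kcal/mol comes from the spread of the gaps' moves and says nothing of the error of either level.

Worked on this pair: a move of 0.6 kcal/mol, within the allowance of 0.8 kcal/mol; the order of the two holds, with the oxazol-2-yl member the lower at B3LYP/def2-SVP as at B3LYP-D3(BJ)/def2-SVP.

How often such an estimate holds was counted on some computed cases of the class; for further cases it may hold less often.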